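What happens in this step, and how high is its barrier: `c1cc2c(cc1C(=O)NN(C([C@@H]1C[N:4](C[C@H]1C(N[C@H]1CC(O[C@@H]1O)=O)=O)CCC[CH2:8][Br:2])=O)C(C)C)cccc2>>c1(C(NN(C(C)C)C(=O)[C@@H]2C[N+:4]3(CCC[CH2:8]3)C[C@H]2C(N[C@H]2CC(O[C@@H]2O)=O)=O)=O)ccc2c(cccc2)c1.[Br-:2]`?

Begin with the groups around the reacting atoms. The central ring of the reactant has five atoms. N4 is a member of that ring and carries a chain of four carbons; it has no hydrogen and no formal charge. The ring neighbours of N4 are two methylene groups, and both carbonyl side chains stand on ring carbons that are not bonded to N4. C8 is the terminal methylene group of the chain and bears Br2.

Now compare the two sides. N4-C8 forms and C8-Br2 breaks. In the product, N4 carries four carbons and a positive charge, and Br2 stands alone as a bromide anion. The product has a second ring of five atoms, and the two rings share one atom.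

What happens here is a displacement of bromide by an amine of the same chain, which closes a ring.

What do the two changing bonds look like at the transition state? Two reference lengths help here: the computation gives C8-Br2 of length 1.96 Å at the path's start and N4-C8 measuring 1.53 Å at the product end. The saddle point shows lengths of 2.13 Å for N4-C8 and 2.49 Å for C8-Br2 at the transition state.

What bond order does each one carry in that structure? One note on the term: bond orders are Wiberg values, taken from GFN2-xTB. The computed values are a bond order of 0.29 for N4-C8 at the saddle and a bond order of 0.56 for C8-Br2.

That leaves the energy: how high is the climb, and where does the step finish? A neural network potential named OrbMol v2 gave coordinates and energies. For the energies here, barriers start from the minimum at the start of the path, as gas-phase electronic energy, unless noted. The computed step has a barrier that comes to 20.8 kcal/mol. Its balance is a reaction energy of -9.8 kcal/mol from start to end of the path, the products staying together as an ion pair. The barrier rests on one initial conformer. The potential imitates ωB97M-V in def2-TZVPD.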